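Exam question: starting from `O=[C:7]=[C:5](F)F.COC(=O)CC[C:1]#[CH:8]>>COC(=O)CC[C:1]1=[CH:8][C:5](F)(F)[C:7]1=O`, which bonds change, what does the transition state look like, and how high is the barrier?

Two bonds have to form, C5-C8 and C7-C1. C5-C7 drops to a single bond, and C1-C8, a triple bond on the left of the arrow, drops to a double bond. The step drawn here, read from left to right, is a [2+2] cycloaddition of a ketene with an alkyne to a cyclobutenone. Partner A is `O=[C:7]=[C:5](F)F`, which bears C5 and C7, and partner B is `[CH:8]#[C:1]CCC(=O)OC`, which bears C1 and C8. The product holds a four-membered ring.

Next come the groups on the reacting atoms. C5 carries two fluorine atoms, and C7 carries the oxygen of the carbonyl group that stays in the product. C8 carries a hydrogen atom, and C1 carries a chain of two methylene groups that leads to the ester group. That ester group takes no part in the bonds drawn as changing. Each partner therefore brings two unlike ends to the ring. This leaves four questions. Does the path run in one stage or in more? Which of the two new bonds has come further at the transition state? Which partner gives electrons to the other? How high is the barrier, and where does the step end?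

The saddle point shows lengths of 2.73 Å for C5-C8 and 1.93 Å for C7-C1 at the transition state. In the product the same bonds have C7-C1 at 1.50 Å at the product end of the path and C5-C8 at 1.52 Å. The bond orders are of Wiberg's kind, in the IAO basis and the charges are IAO charges, at B3LYP-D3(BJ)/def2-SVP. The two new bonds stand at C7-C1 with a bond order of 0.36 at the transition state and C5-C8 with a bond order of 0.10. The two bonds already present in the partners stand at C5-C7 with a bond order of 1.46 and C1-C8 with a bond order of 2.45. In the calculation, C7-C1 has made 35% of its change in bond order, and C5-C8 has made 10% of its change in bond order. Along the path C5-C8 lags behind C7-C1. The path runs in one stage, and the saddle point is early.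

Now the direction of electron flow. Among the frontier orbitals, the gap from the HOMO of partner A to the LUMO of partner B at B3LYP-D3(BJ)/def2-SVP, 6.7 eV, is larger than the gap from the HOMO of partner B to the LUMO of partner A at B3LYP-D3(BJ)/def2-SVP, 4.6 eV. Partner B has given up 0.22 e of charge at the transition state, and partner A has taken up 0.22 e of charge at the transition state. On the atoms, C8 begins the path with a charge of -0.24 e on C8 at the reactant end of the path and has a charge of -0.14 e on C8 at the transition state. C7 begins with a charge of 0.33 e on C7 at the reactant end of the path and has a charge of 0.27 e on C7 at the transition state.

That leaves the energy of the step. Unless something else is named, an energy here is an electronic energy at ωB97M-V/def2-TZVP on geometries from B3LYP-D3(BJ)/def2-SVP in the gas phase and a barrier is counted from the separated molecules. In the calculation, level after level on the same structures (the saddle point and the minima on both sides, from B3LYP-D3(BJ)/def2-SVP), the barrier in electronic energy above the separated molecules in the gas phase reads 4.2 kcal/mol at B3LYP-D3(BJ)/def2-SVP, 2.5 kcal/mol at B3LYP-D3(BJ)/6-31G(d), 6.5 kcal/mol at B3LYP-D3(BJ)/def2-TZVP, 7.8 kcal/mol at ωB97X-D/def2-SVP and 8.8 kcal/mol at ωB97M-V/def2-TZVP. Where does the step end? The two sides are separated by a reaction energy of -74.0 kcal/mol between the separate, relaxed molecules of the two sides, in electronic energy at ωB97M-V/def2-TZVP//B3LYP-D3(BJ)/def2-SVP in the gas phase.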